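`CCO/[C:5](=[CH:8]\CCC[CH:1]=[CH2:3])[CH:2]=[CH2:9]`

C8-C1 and C9-C3 are the two new bonds we have to make, and here is the step on the board: `CCO/[C:5](=[CH:8]\CCC[CH:1]=[CH2:3])[CH:2]=[CH2:9]>>CCO[C:5]1=[CH:2][CH2:9][CH2:3][C@H:1]2CCC[C@@H:8]21`. Nothing is cut outright, but the drawing asks for changes in four other bonds. C8-C5 drops to a single bond, C2-C9 drops to a single bond, and C1-C3 drops to a single bond. Then C5-C2 rises to a double bond. The ethoxy group stays on C5, and the chain of three methylene groups stays between C8 and C1.

Let us count the rings in the product. We draw a six-membered ring fused to a five-membered ring.

As drawn, from left to right, this step is an intramolecular Diels-Alder reaction.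

The transition state in the calculation is trans at the ring fusion. Two questions now stand on the board. How high is this pass? And when we say "the barrier", which number do we mean, given that one saddle point can carry several correct values?

We begin by fixing our convention: unless something else is named, barriers are counted from the reactant at its lowest located minimum and given in electronic energy, in the gas phase, at ωB97M-V/def2-TZVP//B3LYP-D3(BJ)/def2-SVP. On that footing, the calculation finds a barrier that comes to 29.5 kcal/mol in electronic energy above the reactant at its lowest located minimum at ωB97M-V/def2-TZVP//B3LYP-D3(BJ)/def2-SVP in the gas phase.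

Now we stay at the same saddle point and go through the kinds of energy, one at a time. Our next entry is a barrier that comes to 30.4 kcal/mol in electronic energy with zero-point energy above the reactant at its lowest located minimum at ωB97M-V/def2-TZVP//B3LYP-D3(BJ)/def2-SVP in the gas phase. Beneath it we write a barrier that comes to 29.0 kcal/mol in enthalpy above the reactant at its lowest located minimum at ωB97M-V/def2-TZVP//B3LYP-D3(BJ)/def2-SVP in the gas phase.

Then we come to the free energy, where the treatment of the vibrations enters. The harmonic treatment gives a barrier that comes to 33.2 kcal/mol in free energy (harmonic, 1 atm) above the reactant at its lowest located minimum at ωB97M-V/def2-TZVP//B3LYP-D3(BJ)/def2-SVP in the gas phase. Handling the low modes after Grimme, we arrive at a barrier that comes to 32.3 kcal/mol in free energy (low modes after Grimme, 1 atm) above the reactant at its lowest located minimum at ωB97M-V/def2-TZVP//B3LYP-D3(BJ)/def2-SVP in the gas phase.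

One choice remains open, the standard state. For a dissolved species, the standard state is the reference concentration, fixed by convention, at which its free energy is quoted. With that reference, the harmonic column carries a barrier that comes to 33.2 kcal/mol in free energy (harmonic, 1 M) above the reactant at its lowest located minimum at ωB97M-V/def2-TZVP//B3LYP-D3(BJ)/def2-SVP in the gas phase. The column with the Grimme treatment carries a barrier that comes to 32.3 kcal/mol in free energy (low modes after Grimme, 1 M) above the reactant at its lowest located minimum at ωB97M-V/def2-TZVP//B3LYP-D3(BJ)/def2-SVP in the gas phase.

Where does the step lead us, once both new bonds stand?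

The path has a reaction energy of -41.9 kcal/mol in electronic energy between the minima at the two ends of the path at ωB97M-V/def2-TZVP//B3LYP-D3(BJ)/def2-SVP in the gas phase.

We also note a reaction energy of -38.9 kcal/mol in electronic energy between the minima at the two ends of the path at B3LYP-D3(BJ)/def2-SVP in the gas phase.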